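`[Pd+:2]([c:3]1ccc(NC(=O)c2ccccc2OCc2ccncc2)cc1)(<-[P:6](C(C)(C)C)(C(C)(C)C)C(C)(C)C)<-[OH:4][B-:1]1([c:5]2ccc(F)cc2)OCCO1`

Begin with what stays put. On both sides of this step, Pd2 holds the aryl ring at C3, which carries an amide at its para position, and that amide leads on to a benzene ring with an ether arm ending in a pyridine. Pd2 also keeps P6 and O4 on both sides, and the five-membered glycol ring stays on B1, with O4 bonded to B1 throughout.

`[Pd+:2]([c:3]1ccc(NC(=O)c2ccccc2OCc2ccncc2)cc1)(<-[P:6](C(C)(C)C)(C(C)(C)C)C(C)(C)C)<-[OH:4][B-:1]1([c:5]2ccc(F)cc2)OCCO1>>[Pd:2]([c:3]1ccc(NC(=O)c2ccccc2OCc2ccncc2)cc1)(<-[P:6](C(C)(C)C)(C(C)(C)C)C(C)(C)C)([c:5]1ccc(F)cc1)<-[OH:4][B:1]1OCCO1`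

In the starting form, Pd2 carries a positive charge and holds C3, P6 and O4, while B1 carries a negative charge and holds O4, the glycol oxygens and C5 of the fluorophenyl ring. In the final form, that fluorophenyl ring sits on Pd2, and B1 holds only its oxygens. What kind of step is this? What happens here is an aryl transfer from boron to palladium (a transmetalation). Which bonds change? One bond is made, Pd2-C5, and one is lost, C5-B1. What is the group on phosphorus? P6 belongs to tri-tert-butylphosphine.

The forecaster, holding only the drawing, read the start as a charge-separated but neutral zwitterion held together by the O4 bridge. The very bulky phosphine, the forecaster reasoned, would keep palladium roughly T-shaped and leave the site opposite P6 open, within reach of C5 through a four-membered ring of Pd2, O4, B1 and C5. The forecaster pictured the fluoroaryl ring tilting its pi face towards palladium, while B1 moved from tetrahedral towards planar and the glycol ring stayed whole. The strain of that four-membered ring looked like the main cost, with some added pressure from placing C5 opposite phosphorus, though the electron-rich boronate and cationic metal seemed to drive the transfer strongly. The remote amide and pyridine, the forecaster judged, would matter little. The forecaster therefore settled on a modest barrier, with a saddle point whose forming bond was still long and whose breaking bond was clearly stretched. The step looked exothermic to the forecaster, as the charge separation collapses in the gas phase and a strong bond from palladium to carbon forms, with the weakened O4 link and crowding paying back part of that gain.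

Now turn to the calculation. Energies are electronic, for the gas phase, and a barrier counts from the starting minimum; a free energy is named as such. Behind the numbers is a neural network potential, OrbMol v2, built to match ωB97M-V/def2-TZVPD; only one starting conformer was followed. The step needs a climb of 9.1 kcal/mol in electronic energy to the saddle point, and beside it stands 7.8 kcal/mol as a free energy of activation (298 K, low modes after Grimme). The guess for the barrier, 13.0 kcal/mol, lay 3.9 kcal/mol too high. Where does the step end? The end lies 4.6 kcal/mol below the start in electronic energy, and in free energy the end lies at -6.1 kcal/mol against the start. The guess for end minus start, -10.0 kcal/mol, lay 5.4 kcal/mol too low. The profile also holds a return barrier of 13.7 kcal/mol in electronic energy.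

What shape does palladium take on the way? At the top of the barrier the four atoms on Pd2 pair off, C5 across from P6 and O4 across from C3. In the starting form the angle C3-Pd2-O4 is 167°, at the top of the barrier 163°, in the final form 162°. Follow the incoming carbon next. Pd2-C5 moves from 2.39 Å through 2.15 Å at the top of the barrier to 2.03 Å. For the forming bond at the saddle point the guess was 2.25 Å, 0.10 Å too long. And what of its tie to boron? In the starting form C5-B1 is 1.64 Å, at the top of the barrier 1.98 Å. The forecast of 1.82 Å for the breaking bond at the saddle point was 0.16 Å too short. What do the other atoms on palladium do? Pd2-O4 goes from 2.17 Å in the starting form to 2.21 Å at the top of the barrier. Pd2-C3 is 1.96 Å in the starting form, 1.97 Å at the top of the barrier and 1.97 Å in the final form. Pd2-P6 reads 2.39 Å at the top of the barrier, against 2.34 Å in the starting form and 2.47 Å in the final form. How the boronate binds, and what follows this step, was not computed.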